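The forecaster could see the drawn structures, the bonds that change, the level and the medium, and it could see no number of the calculation. The step as drawn runs `C=CC[N+:7](=[CH2:2])[O-:3].COC(OC)[CH:4]=[CH2:5]>>C=CC[N:7]1[CH2:2][CH2:5][C@@H:4](C(OC)OC)[O:3]1`. As drawn, from left to right, this step is a 1,3-dipolar cycloaddition of a nitrone to an alkene. In these structures, partner A is `C=CC[N+:7](=[CH2:2])[O-:3]`, which bears C2, O3 and N7, and partner B is `[CH2:5]=[CH:4]C(OC)OC`, which bears C4 and C5. In partner A, N7 bears an allyl group and a formal positive charge; it is doubly bonded to the methylene carbon C2 and singly bonded to O3, which bears a formal negative charge. In partner B, the terminal methylene carbon C5 is doubly bonded to C4, and C4 carries the dimethoxymethyl group. The bonds C2-C5 and O3-C4 form, so a ring of five atoms closes: N7, C2, C5, C4 and O3. C2-N7 drops to a single bond, and C5-C4 drops to a single bond.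

The forecaster judged the alkene unactivated and the nitrone simple, and it expected a barrier typical of such a pair. The forecaster mistook C2 for the more nucleophilic end of the dipole, which in a nitrone is the oxygen, and reasoned that C5 was the alkene carbon best able to accept electron density. It expected C2-C5 to be the more advanced forming bond and O3-C4 to be the longer one at the transition state. The forecaster reasoned that both forming bonds would remain distant from their final lengths. It expected an early transition state for a step that should be strongly exothermic through two new sigma bonds.

The optimised saddle point has C2-C5 at 2.14 Å at the transition state. The forecast of 2.20 Å for C2-C5 is 0.06 Å longer than the calculated value and counts as a hit. The other forming bond appears as O3-C4 at 2.15 Å. The forecast of 2.40 Å for O3-C4 is 0.25 Å longer than the calculated value. The closed ring has C2-C5 at 1.54 Å at the product end of the path and O3-C4 at 1.44 Å.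

How far have the bonds come at the saddle point? The charges are IAO charges and the bond orders are of Wiberg's kind, in the IAO basis, at B3LYP-D3(BJ)/def2-SVP. The calculation finds a bond order of 0.42 for C2-C5 at the transition state and a bond order of 0.33 for O3-C4. The three remaining bonds on the path stand at a bond order of 1.36 for C2-N7, a bond order of 1.52 for C5-C4 and a bond order of 1.23 for N7-O3. C2-C5 stands at 42% of its change in bond order, and O3-C4 stands at 34% of its change in bond order. On average the two forming bonds stand at 38% of their change in bond order, with a synchronicity of 0.90 at the transition state. Along the path the bonds change in one stage. The blind forecast that the transition state would be early holds: the saddle point is early.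

The energetic cost of this structure is the next question. Unless something else is named, an energy here is an electronic energy at ωB97M-V/def2-TZVP on geometries from B3LYP-D3(BJ)/def2-SVP in the gas phase and a barrier is counted from the separated molecules. The two partners enter the saddle point distorted, and the electronic distortion energy of partner A at B3LYP-D3(BJ)/def2-SVP in the gas phase, 14.5 kcal/mol, is larger than that of partner B, 8.8 kcal/mol. The distorted partners meet with an electronic interaction energy of -20.1 kcal/mol between the two distorted partners at the transition state at B3LYP-D3(BJ)/def2-SVP in the gas phase. The full step, from the two partners to the ring, comes with a reaction energy of -38.5 kcal/mol at ωB97M-V/def2-TZVP//B3LYP-D3(BJ)/def2-SVP in the gas phase, in electronic energy, between the separate, relaxed molecules of the two sides.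

The last question is the height of the barrier. Going from the gas phase to the SMD (solvation model based on density) continuum model of acetonitrile at B3LYP-D3(BJ)/def2-SVP, in electronic energy, raises the barrier, counted from the separated molecules, by 2.8 kcal/mol, and going from the gas phase to the SMD (solvation model based on density) continuum model of toluene at B3LYP-D3(BJ)/def2-SVP, in electronic energy, raises the barrier, counted from the separated molecules, by 1.4 kcal/mol. Level after level on the same structures (the saddle point and the minima on both sides, from B3LYP-D3(BJ)/def2-SVP), the barrier in electronic energy above the separated molecules in the gas phase reads 3.3 kcal/mol at B3LYP-D3(BJ)/def2-SVP, 11.1 kcal/mol at B3LYP/6-31G(d), 9.2 kcal/mol at B3LYP-D3(BJ)/def2-TZVP, 8.6 kcal/mol at M06-2X/6-311+G(d,p) and 9.8 kcal/mol at ωB97M-V/def2-TZVP. The blind forecast of 14.5 kcal/mol for the barrier in electronic energy above the separated molecules at ωB97M-V/def2-TZVP//B3LYP-D3(BJ)/def2-SVP in the gas phase lies 4.7 kcal/mol over the calculated value.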